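At the reactant end of the path every bond stands as drawn in the sulfenate `[CH:9]#[C:8][CH2:4][O:2][S:6]Cc1ccccc1`. A benzyl group sits on S6, S6 is bonded to O2, O2 is bonded to the methylene carbon C4, and C4 is joined to C8, which carries a triple bond to the terminal carbon C9. Sulfur thus has two single bonds, and the oxygen links sulfur to the propargylic chain. The labelled step is `c1ccc(C[S:6][O:2][CH2:4][C:8]#[CH:9])cc1>>c1ccc(C[S@:6]([CH:9]=[C:8]=[CH2:4])=[O:2])cc1`. As drawn, from left to right, this step is a [2,3]-sigmatropic rearrangement of a propargylic sulfenate to an allenyl sulfoxide. On the right-hand side S6 still holds the benzyl group, O2 stands on S6 alone, as the doubly bonded oxygen of a sulfoxide, and C9 has become the sulfur-bearing end of the allene chain C9, C8, C4. Reading the two drawings against each other, C9-S6 forms and C4-O2 breaks. The three-carbon chain therefore changes its point of attachment: it leaves oxygen at C4 and arrives at sulfur through C9. C9-C8 drops to a double bond, while C8-C4 and O2-S6 each rise to a double bond. At the transition state the reacting atoms S6, O2, C4, C8 and C9 form a ring of five atoms. The path has a single stage.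

Heights along that path need a common reference: barriers are counted from the minimum at the reactant end of the path; unless something else is named they are given in electronic energy, in the gas phase, at B3LYP-D3(BJ)/def2-SVP. For the bonds along it, by bond order is meant the Wiberg bond order in the IAO basis. The atom pairs to watch are C9 with S6 and C4 with O2. 24% into the stretch of the path in which the bonds change, the electronic energy at B3LYP-D3(BJ)/def2-SVP in the gas phase stands at 16.6 kcal/mol above the minimum at the reactant end of the path; C9-S6 is 2.52 Å long (bond order 0.18), C4-O2 is 1.52 Å long (0.83).

Where does the transition state lie? The transition state comes at 44% of the stretch of the path in which the bonds change. What lengths and bond orders do C9-S6 and C4-O2 have there? 44% into the stretch of the path in which the bonds change, the electronic energy at B3LYP-D3(BJ)/def2-SVP in the gas phase stands at 21.4 kcal/mol above the minimum at the reactant end of the path; C9-S6 is 2.29 Å long (bond order 0.41), C4-O2 is 1.82 Å long (0.53). How far have the bond changes come by then? Judged by how far the bond changes have come at the transition state, 47% on average (under 40% early, over 60% late), the transition state is central; the per cent of the stretch says where it lies on the way, which is another measure. How high is the saddle point? The step carries a barrier in electronic energy above the minimum at the reactant end of the path at B3LYP-D3(BJ)/def2-SVP in the gas phase that comes to 21.4 kcal/mol. Beside it stands a barrier in electronic energy above the minimum at the reactant end of the path at ωB97M-V/def2-TZVP//B3LYP-D3(BJ)/def2-SVP in the gas phase that comes to 23.1 kcal/mol.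

Beyond the saddle point the same atom pairs, C9 with S6 and C4 with O2, come into view again. 99% into the stretch of the path in which the bonds change, the electronic energy at B3LYP-D3(BJ)/def2-SVP in the gas phase stands at 7.4 kcal/mol above the minimum at the reactant end of the path; C9-S6 is 1.87 Å long (bond order 0.78), C4-O2 is 2.73 Å long (0.05). The point at 99% of that stretch is not the path's end: its energy stands 5.1 kcal/mol above the minimum at the product end of the path. The calculation gives a reaction energy of 2.3 kcal/mol in electronic energy between the minima at the two ends of the path at B3LYP-D3(BJ)/def2-SVP in the gas phase. The def2-SVP basis is too small for the bonds of oxidised sulfur. On the same geometries the more reliable ωB97M-V/def2-TZVP gives this step a reaction energy of -4.5 kcal/mol. In electronic energy the step is therefore downhill, not uphill.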